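At the reactant end of the path stands `O=C=[N:4][N+:1]#[C-:5]`, with every bond as drawn. The nitrogen N4 carries two groups. On one side it is the nitrogen of an isocyanate unit, joined by a double bond to a carbonyl carbon. On the other side it is joined by a single bond to N1, the positively charged nitrogen of an isocyano group, and N1 holds the terminal, negatively charged carbon C5 by a triple bond. The product is `O=C=[N:4][C:5]#[N:1]`. In it the isocyanate unit is unchanged as drawn, and the two-atom group has turned round: N4 is now joined to C5, and N1 is the terminal atom of a cyano group. The formal charges of the reactant are gone.

Two bonds change. N4-C5 forms and N4-N1 breaks. The triple bond between N1 and C5 is drawn the same on both sides. N4, N1 and C5 are the reacting atoms, and at the transition state they form a ring of three atoms.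

Several things are open. How long are the two changing bonds at the points of the path where the energy is given? Where in the stretch of bond change does the transition state lie? How high is the barrier? Does an intermediate interrupt the path?

Two conventions come in here. For the energies, the level is B3LYP-D3(BJ)/def2-SVP in the gas phase and the energies are given in electronic energy, unless something else is named; a barrier is counted from the minimum at the reactant end of the path. For the bonding, bond orders are Wiberg bond orders in the IAO basis and charges are IAO charges.

The walk along the path starts at the N4 corner of the molecule, where the distance to the terminal carbon and the length of the nitrogen-nitrogen bond are the two things to read. In the calculation, 1% into the stretch of the path in which the bonds change, the electronic energy at B3LYP-D3(BJ)/def2-SVP in the gas phase stands at 25.8 kcal/mol above the minimum at the reactant end of the path; N4-C5 is 2.16 Å long (bond order 0.09), N4-N1 is 1.39 Å long (0.98).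

What to look at next is the same pair of distances where the energy reaches its top, with the three reacting atoms closed into their ring. On the location of that top, the transition state comes at 57% of the stretch of the path in which the bonds change. There, 57% into the stretch of the path in which the bonds change, the electronic energy at B3LYP-D3(BJ)/def2-SVP in the gas phase stands at 38.9 kcal/mol above the minimum at the reactant end of the path; N4-C5 is 1.57 Å long (bond order 0.71), N4-N1 is 1.64 Å long (0.62). As for the character of this saddle point, judged by how far the bond changes have come, the transition state is central.

The progress of each bond is also located on the path. For the new bond, N4-C5 is half changed at 53% of the stretch of the path in which the bonds change. For the old one, N4-N1 is half changed at 58% of that stretch.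

On the question of an intermediate, the path has a single stage.

There remains the height of the climb. The path itself yields a 38.9 kcal/mol barrier in electronic energy above the minimum at the reactant end of the path at B3LYP-D3(BJ)/def2-SVP in the gas phase. A single-point energy on the same geometries gives a 31.8 kcal/mol barrier in electronic energy above the minimum at the reactant end of the path at ωB97M-V/def2-TZVP//B3LYP-D3(BJ)/def2-SVP in the gas phase.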